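Problem: for the rearrangement `[O:1]1[C:5](=[CH2:2])[C@@H:9]1[CH:6]=[O:4]>>[O:1]=[C:5]1[CH2:2][C@H:6]2[O:4][C@@H:9]12`, how high is the barrier above the reactant, and what is the reaction energy? The convention for the answer comes next. The energies at ωB97X-D3/def2-TZVP are enthalpies in the gas phase, each side as the set optimised it: the energies and the saddle point come from the data set of Grambow, Pattanaik and Green, which checked that the motion of the imaginary mode fits the bonds that change and reports no path followed down from the saddle point. Ours, at B3LYP-D3(BJ)/def2-SVP on the set's geometries, are the bond orders (Wiberg, IAO basis), the IAO charges and any energy named at that level. The set lists the step the other way round, so the barrier at the set's level is counted from the set's energies of the saddle point and of the side told here as the reactant.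

Solution. Read the structures as drawn. In the reactant O1, C5 and C9 make a three-membered ring, C5 carries an exocyclic methylene carbon C2, and C9 carries the formyl group of C6 and O4. In the product O1 is a ketone oxygen on C5, and C5, C2, C6 and C9 make a four-membered ring that shares C6 and C9 with a new three-membered ring holding O4. So O1-C9 breaks, while O4-C9 forms and C2-C6 forms. The reacting atoms form a ring of six atoms at the saddle point.

How high should the barrier be? The forecaster reasoned that C2 would act as the nucleophilic end of an enol ether toward C6, and that O1 would thereby be pushed off C9. It reasoned that O4 would take up negative charge and capture C9 from the back side. The forecaster pictured a tight cyclic array of partial bonds over a small framework, and it expected a high barrier for that reason. At C9 the two carbon-oxygen distances were expected to be long and roughly symmetric, with the breaking one expected to be somewhat the shorter.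

For the energies, the computed climb comes out as a 58.8 kcal/mol barrier above the reactant. On that height: the blind forecast of 42.0 kcal/mol for the barrier came out 16.8 kcal/mol too low. The balance between the two sides is a reaction energy that comes to -3.7 kcal/mol. The way back has a reverse barrier of 62.5 kcal/mol above the product.

What does the saddle point look like around C9? The optimised structure has O1-C9 at 2.20 Å and O4-C9 at 1.71 Å and C2-C6 at 2.63 Å at the transition state. For the breaking bond, the forecast of 1.95 Å for O1-C9 came out 0.25 Å too short. The forecast of 2.05 Å for O4-C9 came out 0.34 Å too long. How far has each bond changed there? In shares of the bond-order change, O1-C9 has made 86% of its change in bond order, O4-C9 has made 63% of its change in bond order, and C2-C6 has made 27% of its change in bond order. As to the ring closure at carbon, O4-C9 is further along than C2-C6 at the transition state.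

The answer: a barrier of 58.8 kcal/mol above the reactant at ωB97X-D3/def2-TZVP; a reaction energy of -3.7 kcal/mol at ωB97X-D3/def2-TZVP.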